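You keep saying "the barrier" of this step: which number is that, when one saddle point can be quoted in so many ways?

Let us start from the drawing, `CC(C)(C)[C:6]1=[CH:5]C[CH:8]=[CH:2]1.FC[CH:7]=[O:9]>>CC(C)(C)[C:6]1=[CH:2][C@@H:8]2C[C@H:5]1[C@H:7](CF)[O:9]2`. The tert-butyl group sits on C6, right beside C5, and C5 is one of the ring carbons that takes a new bond. The other such ring carbon, C8, carries a hydrogen and no group. The fluoromethyl group sits on C7, the aldehyde carbon, which is bonded to O9.

As drawn, from left to right, this step is a hetero-Diels-Alder reaction of a diene with a heterodienophile.

Two bonds form, C5-C7 and C8-O9. C6-C2 rises to a double bond, while C5-C6 and C2-C8 each drop to a single bond, and C7-O9 drops to a single bond as well.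

Before any calculation, what could be said from these structures? The forecaster judged that the tert-butyl group would have a small net effect on the barrier. The forecaster reasoned that the fluoromethyl group would make the carbonyl a better acceptor. It reasoned that this would bring the barrier down somewhat from that of a plain aldehyde. On the energy of the whole step, the forecaster reasoned that one carbon-oxygen pi bond and one carbon-carbon pi bond would each be traded for a sigma bond. It reasoned that the bridged bicyclic product would give back part of that gain. The forecaster expected a moderately downhill step.

To attach numbers, one convention comes first: unless something else is named, barriers are counted from the separated molecules and given in electronic energy, in the gas phase, at ωB97M-V/def2-TZVP//B3LYP-D3(BJ)/def2-SVP. Our starting point is then a barrier that comes to 16.6 kcal/mol above the separated molecules, in electronic energy at ωB97M-V/def2-TZVP//B3LYP-D3(BJ)/def2-SVP in the gas phase. The blind forecast of 22.0 kcal/mol for the barrier in electronic energy above the separated molecules at ωB97M-V/def2-TZVP//B3LYP-D3(BJ)/def2-SVP in the gas phase proved 5.4 kcal/mol too high.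

Now keep the saddle point and go through the kinds of energy. The first stop is a barrier that comes to 19.7 kcal/mol above the separated molecules, in electronic energy with zero-point energy at ωB97M-V/def2-TZVP//B3LYP-D3(BJ)/def2-SVP in the gas phase. Next in line comes a barrier that comes to 18.5 kcal/mol above the separated molecules, in enthalpy at ωB97M-V/def2-TZVP//B3LYP-D3(BJ)/def2-SVP in the gas phase. The step after that gives a barrier that comes to 33.8 kcal/mol above the separated molecules, in free energy (harmonic, 1 atm) at ωB97M-V/def2-TZVP//B3LYP-D3(BJ)/def2-SVP in the gas phase.

The treatment of low modes after Grimme gives each vibration an entropy between that of a harmonic oscillator and that of a free rotor, closer to the rotor the softer the vibration, while zero-point energy and enthalpy stay harmonic. That treatment gives a barrier that comes to 33.9 kcal/mol above the separated molecules, in free energy (low modes after Grimme, 1 atm) at ωB97M-V/def2-TZVP//B3LYP-D3(BJ)/def2-SVP in the gas phase.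

The standard state is the remaining choice. The harmonic treatment then gives a barrier that comes to 31.9 kcal/mol above the separated molecules, in free energy (harmonic, 1 M) at ωB97M-V/def2-TZVP//B3LYP-D3(BJ)/def2-SVP in the gas phase. The low-mode treatment gives a barrier that comes to 32.0 kcal/mol above the separated molecules, in free energy (low modes after Grimme, 1 M) at ωB97M-V/def2-TZVP//B3LYP-D3(BJ)/def2-SVP in the gas phase.

What about the level of theory? The barrier in electronic energy above the separated molecules in the gas phase, always with the saddle point and the minima on both sides as optimised at B3LYP-D3(BJ)/def2-SVP, comes to 11.0 kcal/mol at B3LYP-D3(BJ)/def2-SVP, 15.7 kcal/mol at M06-2X/6-311+G(d,p), 12.1 kcal/mol at M06-2X/6-31G(d), 13.3 kcal/mol at PBE0-D3(BJ)/def2-TZVP and 16.6 kcal/mol at ωB97M-V/def2-TZVP. Each can be set against the level of the geometry. From B3LYP-D3(BJ)/def2-SVP to M06-2X/6-31G(d)//B3LYP-D3(BJ)/def2-SVP the barrier, counted from the separated molecules, rises by 1.1 kcal/mol; both barriers are in electronic energy in the gas phase. From B3LYP-D3(BJ)/def2-SVP to PBE0-D3(BJ)/def2-TZVP//B3LYP-D3(BJ)/def2-SVP the barrier, counted from the separated molecules, rises by 2.3 kcal/mol; both barriers are in electronic energy in the gas phase. From B3LYP-D3(BJ)/def2-SVP to M06-2X/6-311+G(d,p)//B3LYP-D3(BJ)/def2-SVP the barrier, counted from the separated molecules, rises by 4.7 kcal/mol; both barriers are in electronic energy in the gas phase.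

Finally, where does the step lead? It ends with a reaction energy of -15.9 kcal/mol between the separate, relaxed molecules of the two sides, in electronic energy at ωB97M-V/def2-TZVP//B3LYP-D3(BJ)/def2-SVP in the gas phase. The blind forecast of -17.0 kcal/mol for the reaction energy in electronic energy between the separate, relaxed molecules of the two sides at ωB97M-V/def2-TZVP//B3LYP-D3(BJ)/def2-SVP in the gas phase proved 1.1 kcal/mol too low, which counts as a hit. The path carries a reaction energy of -10.4 kcal/mol between the minima at the two ends of the path, in electronic energy at ωB97M-V/def2-TZVP//B3LYP-D3(BJ)/def2-SVP in the gas phase. It also carries a reaction energy of -6.5 kcal/mol between the minima at the two ends of the path, in electronic energy at B3LYP-D3(BJ)/def2-SVP in the gas phase.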